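In the reaction `COC(=O)C[n:1]1[n:6][c:5](-c2ccccc2)[o:7][c:9]1=O>>COC(=O)C[N-:1][N+:6]#[C:5]c1ccccc1.O=[C:9]=[O:7]`, two bonds have to break and none has to be made: within the ring, C5-O7 breaks and N1-C9 breaks. The reactant is a neutral five-membered ring built from two nitrogen atoms, two carbon atoms and one oxygen atom. Its two nitrogens, N1 and N6, are bonded to each other, and O7 stands between the two carbons, C5 and C9. C9 is a carbonyl carbon: it bears an exocyclic oxygen through a double bond, and its ring neighbours are N1 and O7. C5 carries a phenyl group and is joined to N6 by the ring's carbon-nitrogen double bond. N1 carries a methylene group, and that methylene is attached to the carbonyl carbon of a methyl ester. The two breaking bonds release C9 with O7 and the exocyclic oxygen as carbon dioxide, in which C9-O7 rises to a double bond. No ring remains among N1, N6 and C5 in the other product, where these atoms form an open chain: C5-N6 is drawn as a triple bond, N6 bears a formal positive charge, and N1 bears a formal negative charge and has N6 and the methylene carbon as its two neighbours.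

As drawn, this reaction is a loss of carbon dioxide from a 1,3,4-oxadiazol-2(3H)-one to a nitrile imine; a card (the numbers of one class's reactions, counted together) of that class is counted over 33 such reactions that we have computed ourselves; they all start from a 1,3,4-oxadiazol-2(3H)-one with a methyl, phenyl or pentafluorophenyl group at position 5 and a carbon-bound group on the nitrogen at position 3. Energies are electronic energies at ωB97M-V/def2-TZVP//B3LYP-D3(BJ)/def2-SVP in the gas phase; a barrier counts from the minimum at the reactant end of the path. Half of the card's barriers lie under 59.2 kcal/mol, half over it; the middle eight tenths reach from 57.3 kcal/mol to 60.1 kcal/mol. On its own members, one left out at a time, the card's estimate errs by 0.9 kcal/mol on the mean and stays within two kcal/mol for 88% of them. The estimate for this reaction is 59.2 kcal/mol: the median of the members beside it. For this reaction the calculation gives a barrier of 57.9 kcal/mol. Held against the range that eight in ten of the card's barriers fill, this barrier lies inside it. The estimate stands 1.3 kcal/mol too high, which is larger than the 0.9 kcal/mol that the card errs by on the mean. At the saddle point, C5-O7 measures 2.27 Å to 2.46 Å in eight of ten of the card's reactions, 2.30 Å by the card's estimate and 2.46 Å in the calculation; N1-C9 measures 1.66 Å to 1.78 Å in eight of ten of the card's reactions, 1.76 Å by the card's estimate and 1.67 Å in the calculation.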